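The forecaster reasoned that this step would be a shift of one hydrogen between two atoms that are themselves bonded. The drawn structures show as much: in `N#C[C@H](CO)[NH:2][CH3:6]` the hydrogen H6 sits on the methyl carbon C6, and in `N#C[C@H](CO)[NH2+:2][CH2-:6]` it sits on the neighbouring nitrogen N2. C6-H6 breaks and N2-H6 forms. The nitrogen of the product carries a formal positive charge and the methylene carbon a formal negative one. The cyano group, the hydroxymethyl group and the stereocentre are drawn the same on both sides. The three reacting atoms form a three-membered ring at the transition state.

On the height of the climb, the forecaster argued that the methyl carbon would give up its hydrogen only at great cost. It reasoned that the gas phase would offer nothing to steady the separated charges. The forecaster held that the cyano group could not spread the negative charge, since it stands on the other carbon. A very costly step was therefore expected. The forecaster inferred that the transition state should look like the charge-separated product, because the product should lie high above the amine. It expected the bond from carbon to hydrogen to be clearly stretched at that point, and it expected the hydrogen to stand closer to nitrogen than to carbon. The forecaster thought that the acute three-membered ring would keep both distances long against ordinary bonds.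

Geometry comes before energy. The calculation starts from C6-H6 measuring 1.10 Å at the reactant end of the path, and at the saddle point it gives lengths of 1.10 Å for N2-H6 and 1.50 Å for C6-H6 at the transition state. The new bond then settles, with N2-H6 measuring 1.03 Å at the product end of the path. For the electronic description a convention is needed: the charges are IAO charges and the bond orders are of Wiberg's kind, in the IAO basis, at B3LYP-D3(BJ)/def2-SVP. On that footing the calculation gives an N2-H6 bond order of 0.61 at the transition state and a C6-H6 bond order of 0.27. Expressed as progress, on average the two forming and breaking bonds stand at 71% of their change in bond order. As for the course of the shift, along the path the bonds change in one stage. The charges tell where the electrons gather. The methyl carbon begins with -0.28 e on C6 at the reactant end of the path, and the calculation puts -0.59 e on C6 at the transition state. The migrating hydrogen begins with 0.14 e on H6 at the reactant end of the path, and the saddle point shows 0.32 e on H6 at the transition state.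

The question of cost can now be put, and here what follows is electronic energy at ωB97M-V/def2-TZVP on geometries from B3LYP-D3(BJ)/def2-SVP in the gas phase wherever nothing else is named, with each barrier counted from the minimum at the reactant end of the path. The calculation gives an 87.6 kcal/mol barrier in electronic energy above the minimum at the reactant end of the path at ωB97M-V/def2-TZVP//B3LYP-D3(BJ)/def2-SVP in the gas phase. For the step as a whole it gives a reaction energy of 68.7 kcal/mol in electronic energy between the minima at the two ends of the path at ωB97M-V/def2-TZVP//B3LYP-D3(BJ)/def2-SVP in the gas phase.

The guesses can be taken one at a time. On the climb, the blind forecast of 72.0 kcal/mol for the barrier in electronic energy above the minimum at the reactant end of the path at ωB97M-V/def2-TZVP//B3LYP-D3(BJ)/def2-SVP in the gas phase came out 15.6 kcal/mol too low. On the place of the saddle point along the path, the blind forecast that the transition state would be late holds: the transition state is late. For the forming bond, the blind forecast of 1.26 Å for N2-H6 at the transition state came out 0.16 Å too long. For the breaking bond, the forecast of 1.42 Å for C6-H6 came out 0.08 Å too short, which counts as a hit.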